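The forecaster thought at once of two partners closing a ring in a single event, and we can follow that on the board. Let us first draw what we have: partner A is `C[N-:5][N+:2]#[C:6]C(F)(F)F`, which bears N2, N5 and C6, and partner B is `[CH2:4]=[CH:8]C=O`, which bears C4 and C8. In partner A, C6 carries the trifluoromethyl group and N5 carries a methyl group, with N2 between them. In partner B, C8 carries the aldehyde group and C4 is a bare methylene end. The product `C[N:5]1[N:2]=[C:6](C(F)(F)F)[CH2:4][C@@H:8]1C=O` is a five-membered ring. C6-C4 forms and N5-C8 forms, and the aldehyde group ends up on the ring carbon next to the methylated nitrogen.

Now the forecaster's line of thought. The forecaster reasoned that C6 would be the end of its molecule that engages readily. It thought that C4 should be the most open and most electron-deficient site of the alkene, since the aldehyde group was thought to pull density away through conjugation. The forecaster argued that N5 and C8 would engage with more reluctance, because each carries a substituent. From this one would expect the carbon-carbon contact to be the tighter of the two at the saddle point, and the nitrogen-carbon contact should be noticeably longer.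

On the energy, the forecaster judged that this kind of three-atom component should be reactive. It reasoned that the trifluoromethyl group would reduce its nucleophilicity and that the alkene partner would be electron-poor, so the pairing was thought to be only a moderate one. The forecaster assumed that the complex of the two molecules would already lie below the separated molecules, and it expected the climb from there to reflect that moderate pairing. The forecaster concluded that a ring closure releasing energy should have its bond formation incomplete at the saddle point, so the transition state would be early.

We turn to the optimised saddle point, where the reacting atoms form a ring of five atoms and partner B is s-trans. We start with the carbon-carbon contact, and the geometry has C6-C4 measuring 2.31 Å at the transition state. The forecast of 2.20 Å for C6-C4 was 0.11 Å too short, which counts as a hit. For reference, the finished ring shows C6-C4 measuring 1.51 Å at the product end of the path. On the other side of the ring we find N5-C8 measuring 2.56 Å at the transition state. As for that distance, the forecast of 2.70 Å for N5-C8 was 0.14 Å too long, which counts as a hit. In the finished ring we read N5-C8 measuring 1.48 Å at the product end of the path.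

Lengths are one way to look at these contacts, and bond orders are another. A word on conventions: the bond orders are of Wiberg's kind, in the IAO basis and the charges are IAO charges, at B3LYP-D3(BJ)/def2-SVP. In those terms, C6-C4 stands at 23% of its change in bond order at the transition state, and N5-C8 stands at 13% of its change in bond order. On average the two forming bonds stand at 18% of their change in bond order. Where does that place the saddle point on the path? The blind forecast that the transition state would be early holds: this is an early transition state. The calculation adds that along the path the bonds change in one stage. We can also ask which way charge moves between the two molecules: partner A has given up 0.10 e of charge at the transition state.

What remains is the height of the climb. Before we write any energy on the board, the convention: the level is ωB97M-V/def2-TZVP//B3LYP-D3(BJ)/def2-SVP in the gas phase and the energies are given in electronic energy, unless something else is named; a barrier is counted from the complex of the two partners. At the far end of the path the ring closure comes with a reaction energy of -66.4 kcal/mol in electronic energy between the minima at the two ends of the path at ωB97M-V/def2-TZVP//B3LYP-D3(BJ)/def2-SVP in the gas phase. For the climb itself the calculation gives a barrier of 7.5 kcal/mol in electronic energy above the complex of the two partners at ωB97M-V/def2-TZVP//B3LYP-D3(BJ)/def2-SVP in the gas phase. The blind forecast of 11.0 kcal/mol for the barrier in electronic energy above the complex of the two partners at ωB97M-V/def2-TZVP//B3LYP-D3(BJ)/def2-SVP in the gas phase was 3.5 kcal/mol too high.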